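The forecaster thought at once of a four-centre fragmentation, and it expected such a step to be very costly. The reaction is `C[CH2:2][C@@H:7](N)[C:5](N)=O>>C/[CH:2]=[CH:7]\N.N[CH:5]=O`. As drawn, the reactant `C[CH2:2][C@@H:7](N)[C:5](N)=O` carries an amino group and a carboxamide group on C7, and the neighbouring carbon C2 bears the hydrogen H2. In the products, the former H2 sits on the former amide carbon C5 of `N[CH:5]=O`, and C2 and C7 are joined by a double bond in `C/[CH:2]=[CH:7]\N`. C5-H2 forms. C2-H2 breaks. C7-C5 breaks. The reacting atoms C2, H2, C5 and C7 make up a ring of four atoms at the transition state.

The forecaster reasoned that a closed-shell elimination through such a small ring would suffer from poor orbital overlap, and it expected a very high barrier on that account. It thought that the amino group on C7 could support positive charge there while the carbamoyl group would depart with anionic character. The forecaster argued that this help should bring the barrier down somewhat from its initial range. For the geometry, the forecaster pictured C7-C5 stretched well beyond a normal single bond, and it expected the departing carbon to pick up H2 as something close to a proton. C2-H2 was expected to be clearly elongated, with the hydrogen bridging towards C5. The forecaster judged that a carbon-carbon bond largely broken and a hydrogen partly moved, in a step it thought would cost energy overall, should place the transition state on the product side.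

The saddle point and the energies are the RGD1 data set's: electronic energies at B3LYP-D3/TZVP in the gas phase, each side as the set optimised it, each molecule on its own. The set assigned the saddle point to this reaction with a trained classifier and reports no path followed from it at a DFT level. Bond orders (Wiberg, IAO basis) and IAO charges are ours, at B3LYP-D3(BJ)/def2-SVP on the set's geometries.

The review of the computed geometry begins with the hydrogen in the four-membered ring. The optimised saddle point has a C2-H2 distance of 1.61 Å at the transition state. On this distance, the forecast of 1.40 Å for C2-H2 was 0.21 Å too short. The other contact of the same hydrogen appears in a direct comparison: C5-H2 at the transition state, 1.23 Å, is shorter than C2-H2, 1.61 Å. The carbon-carbon bond to the carboxamide group comes next, and the structure shows a C7-C5 distance of 1.73 Å at the transition state. The forecast of 2.30 Å for C7-C5 was 0.57 Å too long.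

The bond orders describe the same picture in another measure. For the two breaking bonds, the bond order of C2-H2 at the transition state, 0.25, is smaller than that of C7-C5, 0.66. The forming bond has a bond order of 0.60 for C5-H2 at the transition state, and the bond between the two carbons of the future alkene has a bond order of 1.09 for C7-C2. Expressed as shares of the change between reactant and product, C2-H2 stands at 73% of its change in bond order, and C7-C5 stands at 29% of its change in bond order. For the new bond to hydrogen, C5-H2 stands at 67% of its change in bond order. What is shown here concerns the one structure at the saddle point only: C5-H2 is further along than C7-C5 at the transition state. Over the whole set, the three forming and breaking bonds have made 56% of their change in bond order on average at the transition state. As to where the saddle point lies between the two sides, the blind forecast that the transition state would be late does not hold: the saddle point is central.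

The energies remain. Between the reactant and the two products the calculation finds a reaction energy that comes to 23.5 kcal/mol. The way back has a reverse barrier of 74.3 kcal/mol above the separate products. In the forward direction the saddle point corresponds to a barrier of 97.8 kcal/mol above the reactant. Regarding that height, the blind forecast of 86.0 kcal/mol for the barrier was 11.8 kcal/mol too low.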